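`O=C[c:2]1[cH:5][cH:8]o[cH:7]1.FC(F)[CH:9]=[O:6]`

Six reacting atoms make the ring in which the bonds change: C7, C2, C5 and C8 from one molecule, O6 and C9 from the other. The step as drawn is `O=C[c:2]1[cH:5][cH:8]o[cH:7]1.FC(F)[CH:9]=[O:6]>>O=C[C:2]1=[CH:5][C@H:8]2O[C@@H:7]1[O:6][C@H:9]2C(F)F`. As drawn, from left to right, this step is a hetero-Diels-Alder reaction of a diene with a heterodienophile.

I read the drawing now. C8-C9 forms. C7-O6 forms. Those are the two new bonds. The carbon-oxygen double bond of the aldehyde opens: C9-O6 drops to a single bond. In the five-membered ring, C8-C5 drops to a single bond, and so does C2-C7. C5-C2 rises to a double bond. The ring oxygen stays bonded to C7 and C8, so it ends up as a bridge. The formyl group stays on C2, and the difluoromethyl group stays on C9. The transition state is endo, with difluoromethyl as the reference group.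

I have the bonds, and I have three questions. How high is the saddle point? From which starting point do I count it? How does the number move when only the level changes?

I fix the convention now: the level is ωB97M-V/def2-TZVP//B3LYP-D3(BJ)/def2-SVP in the gas phase, the energies are given in electronic energy and a barrier is counted from the separated molecules, unless something else is named. For this endo saddle point the calculation gives a barrier of 19.6 kcal/mol at ωB97M-V/def2-TZVP//B3LYP-D3(BJ)/def2-SVP in the gas phase, in electronic energy, above the separated molecules.

That is one number, and I move on to the second question. The two partners also form a complex, and I take that minimum as a second zero. The same saddle point then carries a barrier of 24.5 kcal/mol at ωB97M-V/def2-TZVP//B3LYP-D3(BJ)/def2-SVP in the gas phase, in electronic energy, above the complex of the two partners. What separates the two zeros at the level of the geometries? Counted from the complex of the two partners the barrier in electronic energy at B3LYP-D3(BJ)/def2-SVP in the gas phase is 8.1 kcal/mol higher than counted from the separated molecules. Keep basis-set superposition in mind: with a double-zeta basis, partners that sit close use each other's basis functions, so the complex and the saddle point both come out a few kcal/mol too low relative to the separated molecules.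

I leave the zeros now. I keep the geometries and swap only the level. What does each level give? The barrier in electronic energy above the separated molecules in the gas phase, always with the saddle point and the minima on both sides as optimised at B3LYP-D3(BJ)/def2-SVP, comes to 17.9 kcal/mol at B3LYP-D3(BJ)/def2-SVP, 22.8 kcal/mol at B3LYP/6-31G(d), 20.5 kcal/mol at M06-2X/def2-TZVP, 18.8 kcal/mol at ωB97X-D/def2-SVP and 19.6 kcal/mol at ωB97M-V/def2-TZVP.

I take the shifts one at a time, each against the level of the geometries. To begin, from B3LYP-D3(BJ)/def2-SVP to B3LYP/6-31G(d)//B3LYP-D3(BJ)/def2-SVP the barrier, counted from the separated molecules, rises by 4.9 kcal/mol; both barriers are in electronic energy in the gas phase. Next, from B3LYP-D3(BJ)/def2-SVP to M06-2X/def2-TZVP//B3LYP-D3(BJ)/def2-SVP the barrier, counted from the separated molecules, rises by 2.6 kcal/mol; both barriers are in electronic energy in the gas phase. Last, from B3LYP-D3(BJ)/def2-SVP to ωB97X-D/def2-SVP//B3LYP-D3(BJ)/def2-SVP the barrier, counted from the separated molecules, moves by 0.9 kcal/mol: the two values count as about the same; both barriers are in electronic energy in the gas phase.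

One thing is still open: where does the step lead? The path ends with a 10.4 kcal/mol reaction energy at B3LYP-D3(BJ)/def2-SVP in the gas phase, in electronic energy, between the minima at the two ends of the path. The calculation also gives a 3.7 kcal/mol reaction energy at ωB97M-V/def2-TZVP//B3LYP-D3(BJ)/def2-SVP in the gas phase, in electronic energy, between the minima at the two ends of the path.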